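Which bonds have to be made and broken in `CC(=O)Oc1cccc(-[c:3]2[n:9][s:7][c:6](=O)[o:8]2)c1>>CC(=O)Oc1cccc([C:3]#[N+:9][S-:7])c1.O=[C:6]=[O:8]`? The step drawn here, read from left to right, is a loss of carbon dioxide from a 1,3,4-oxathiazol-2-one to a nitrile sulfide. Two bonds break: C3-O8 and S7-C6. Does any new bond join two atoms that were apart on the left? None does, and the rest of the change lies in the bond orders of C3-N9 and C6-O8.

Take the reactant first. What is it? A benzene ring carries two groups in a meta relationship: an acetoxy group and a five-membered heterocycle, attached through C3. Walk round that heterocycle and you meet C3, N9, S7, C6 and O8, and then you are back at C3. C3 therefore bears the aryl group, N9 and O8. N9 stands between C3 and S7, and S7 between N9 and C6. And C6? It is the carbonyl carbon of the ring: it bears S7, O8 and an exocyclic oxygen drawn with a double bond. Which parts lie outside the change? The benzene ring and the acetoxy group are drawn the same on both sides, and nitrogen and sulfur stay bonded to each other.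

What becomes of the heterocycle when C3-O8 and S7-C6 break? It opens, and one molecule becomes two. One product keeps the aryl group on C3, and C3-N9 rises to a triple bond; N9 carries a formal positive charge, and S7, now at the end of the chain, a formal negative charge. The other product is carbon dioxide: C6-O8 rises to a double bond, and C6 keeps its exocyclic oxygen.

Both barriers are electronic energies in the gas phase, counted from the reactant at its lowest located minimum, on geometries from B3LYP-D3(BJ)/def2-SVP. 34.0 kcal/mol at B3LYP-D3(BJ)/def2-SVP, 41.6 kcal/mol at ωB97M-V/def2-TZVP: this step's barrier moves by +7.6 kcal/mol between the two. The 97 steps of its class computed alike show +7.5 kcal/mol in the median for that change, eight of ten between +6.5 kcal/mol and +8.0 kcal/mol: this step lies inside that span. What to allow for on a next step of this class computed alike: 1.0 kcal/mol around the barrier at B3LYP-D3(BJ)/def2-SVP with the class's median added, as in eight of ten or more of these steps. Tried on this step: 41.5 kcal/mol expected, 41.6 kcal/mol found at ωB97M-V/def2-TZVP: off by 0.1 kcal/mol, inside the allowance.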